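In `C[C@H:9]([O:5]N)[C@H:1](N)[O:7]N>>C[C@@H:9]([O:7]N)[C@@H:1](N)[O:5]N`, which bonds change, what barrier does the step have, and what margin belongs on a further step of its kind? The ring of atoms in which the bonds change is, at the saddle point, a ring of four atoms: C1, O7, C9 and O5. The steps classed with this one are steps that start from one molecule, taken from two public data sets and computed anew; they share one pattern of bonds with it: two carbon-oxygen bonds form and two carbon-oxygen bonds break. For the class it counts which bonds change and which of them share an atom, nothing else in the molecule; no member has more than 9 non-hydrogen atoms.

The reactant is a chain of three carbon atoms, and C9 and C1 are its two stereocentres, bonded to each other. C9 carries the methyl group, one hydrogen and O5. C1, at the far end of the chain, carries an amino group, one hydrogen and O7. O5 and O7 are each the oxygen of an aminooxy group, singly bonded to carbon on one side and to the nitrogen of that group on the other. The reacting carbons therefore bear one aminooxy group each, and C1 alone has a nitrogen directly attached. The step breaks C1-O7 and C9-O5, and it forms C1-O5 and C9-O7. In the product, C1 bears O5 beside its amino group, and C9 bears O7 beside its methyl group. C1 and C9 each carry the opposite stereo mark in the drawn product. The product is the mirror image of the reactant.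

Both barriers count from the minimum at the reactant end of the path, at B3LYP-D3(BJ)/def2-SVP, with geometries and harmonic frequencies of that level, as an ideal gas at 298.15 K and 1 atm; in this class one molecule passes through the saddle point. From electronic to Gibbs free energy a barrier adds three changes: zero-point energy, thermal enthalpy, and entropy times minus the temperature. In electronic energy the barrier is 62.5 kcal/mol, in free energy 57.9 kcal/mol: this step's correction comes to -4.6 kcal/mol. The entropy term alone comes to -1.2 kcal/mol: a single molecule keeps its translation and nearly all its rotation on the way to the saddle point. -3.5 kcal/mol is the median correction over 127 of the class's steps, and -4.9 kcal/mol to -2.6 kcal/mol holds four in five of them; the step told here lies inside that range. To estimate a further step of this class, take 3.5 kcal/mol off its electronic barrier and expect to be within 1.4 kcal/mol, as for at least four in five counted steps. Checked on this step itself: 59.0 kcal/mol from the rule, 57.9 kcal/mol from the calculation, a distance of 1.1 kcal/mol, inside the margin. With the geometries unchanged, a better level, ωB97M-V/def2-TZVP, gives this step an electronic barrier of 70.5 kcal/mol.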